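I start from the drawing: `CCC(=O)[N-:7][N+:1](C)=[CH2:4].N#CC[CH:3]=[CH2:6]>>CCC(=O)[N:7]1[N:1](C)[CH2:4][C@H:3](CC#N)[CH2:6]1`. The forecaster reasoned that the propanoyl group on N7 would spread the negative charge onto the carbonyl oxygen. That should leave the dipole less reactive and its nitrogen end less nucleophilic.

Now I name what I am looking at. As drawn, from left to right, this step is a 1,3-dipolar cycloaddition of an azomethine imine to an alkene. Partner A is `[CH2:4]=[N+:1](C)[N-:7]C(=O)CC`, which bears N1, C4 and N7, and partner B is `[CH2:6]=[CH:3]CC#N`, which bears C3 and C6.

I read the drawing atom by atom and commit to each point. N1 carries a methyl group and a formal positive charge. N7 carries the propanoyl group and a formal negative charge. C4 is the methylene end, joined to N1 by a double bond. C6 is the terminal carbon of the alkene. C3 is the inner carbon, and it bears the cyanomethyl group. Two bonds form: C4-C3 and N7-C6. C4-N1 drops to a single bond, and C3-C6 drops to a single bond. The product as drawn holds a five-membered ring of two nitrogens and three carbons. The saddle point I follow is the exo one.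

Back to the forecaster, one step at a time. The forecaster argued that the alkene would be only weakly polarized. It reasoned that the cyano group would act mostly inductively across its methylene. The forecaster expected the barrier of a mildly deactivated dipole meeting an unactivated alkene. The entropic cost of organizing two partners should raise it somewhat. The forecaster mistook the carbon end of the dipole for the more nucleophilic end, which in an azomethine imine is the terminal nitrogen, and thought the carbon end would bond first. The acylated nitrogen should follow. So the forming carbon-carbon bond should be the shorter of the two at the transition state. Both distances should lie where the pi systems have begun to rehybridize. Both should stay distant from product bond lengths. The forecaster concluded that the transition state would be central.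

I turn to the calculation now, and I want geometry before energy. I take the carbon-carbon bond to begin with. The optimised structure has C4-C3 measuring 2.28 Å at the transition state. The forecast of 2.20 Å for C4-C3 was 0.08 Å too short, which counts as a hit. Then I take the nitrogen-carbon bond. The same structure has N7-C6 measuring 2.23 Å. The forecast of 2.35 Å for N7-C6 was 0.12 Å too long, which counts as a hit.

I want the end of the path as well, for scale. The path closes with C4-C3 measuring 1.54 Å at the product end of the path and N7-C6 measuring 1.47 Å.

Lengths alone leave me short of a measure of bond change, so I bring one in. The charges are IAO charges and the bond orders are of Wiberg's kind, in the IAO basis, at B3LYP-D3(BJ)/def2-SVP. The saddle point carries C4-C3 with a bond order of 0.33 at the transition state and N7-C6 with a bond order of 0.31. The two drawn double bonds stand at C4-N1 with a bond order of 1.42 and C3-C6 with a bond order of 1.57. C4-C3 has made 34% of its change in bond order, and N7-C6 has made 31% of its change in bond order. On average the two forming bonds stand at 32% of their change in bond order. The blind forecast that the transition state would be central does not hold: the saddle point is early. C4-C3 and N7-C6 are about equally far along at the transition state. Along the path the bonds change in one stage.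

Next the frontier orbitals, one partner at a time. Partner A has the HOMO of partner A at -6.0 eV at B3LYP-D3(BJ)/def2-SVP and the LUMO of partner A at -1.8 eV at B3LYP-D3(BJ)/def2-SVP. Partner B has the HOMO of partner B at -7.9 eV at B3LYP-D3(BJ)/def2-SVP and the LUMO of partner B at -0.5 eV at B3LYP-D3(BJ)/def2-SVP. The gap from the HOMO of partner A to the LUMO of partner B at B3LYP-D3(BJ)/def2-SVP, 5.5 eV, is smaller than the gap from the HOMO of partner B to the LUMO of partner A at B3LYP-D3(BJ)/def2-SVP, 6.1 eV.

Does charge pass between the partners on the way up? I check that now. Partner A has given up 0.05 e of charge at the transition state, and partner B has taken up 0.05 e of charge at the transition state.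

That leaves the energies, and I fix the convention before I touch one. Unless something else is named, an energy here is a free energy (harmonic, 1 atm) at ωB97M-V/def2-TZVP on geometries from B3LYP-D3(BJ)/def2-SVP in the gas phase and a barrier is counted from the complex of the two partners. I begin with what each partner pays to reach the saddle geometry. The electronic distortion energy of partner B at B3LYP-D3(BJ)/def2-SVP in the gas phase, 8.1 kcal/mol, is smaller than that of partner A, 14.6 kcal/mol. The other term comes next. Set against those costs stands an electronic interaction energy of -15.9 kcal/mol between the two distorted partners at the transition state at B3LYP-D3(BJ)/def2-SVP in the gas phase.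

I look at the whole step once. Between its two ends the calculation gives a -33.1 kcal/mol reaction energy at ωB97M-V/def2-TZVP//B3LYP-D3(BJ)/def2-SVP in the gas phase, in free energy (harmonic, 1 atm), between the minima at the two ends of the path.

Last, the height of the climb from the complex. One set of structures, the saddle point and the minima on both sides as optimised at B3LYP-D3(BJ)/def2-SVP, gives a barrier in free energy (harmonic, 1 atm) above the complex of the two partners in the gas phase of 15.0 kcal/mol at B3LYP-D3(BJ)/def2-SVP, 16.9 kcal/mol at B3LYP/6-31G(d), 15.4 kcal/mol at B3LYP-D3(BJ)/6-31G(d), 20.1 kcal/mol at ωB97X-D/def2-TZVP and 19.1 kcal/mol at ωB97M-V/def2-TZVP. The blind forecast of 22.0 kcal/mol for the barrier in free energy (harmonic, 1 atm) above the complex of the two partners at ωB97M-V/def2-TZVP//B3LYP-D3(BJ)/def2-SVP in the gas phase was 2.9 kcal/mol too high.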